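`C1C[C:9](=[CH2:2])[C:8]1=[CH2:7].Clc1ccccc1[CH:4]=[O:1]`

Which groups sit on the reacting atoms? C2 and C7 are methylene ends, doubly bonded to C9 and C8. Those two carbons are neighbours in a four-membered ring. C4 is an aldehyde carbon carrying a benzene ring with a chlorine beside the point of attachment, and O1 is its oxygen.

What is drawn? The step is `C1C[C:9](=[CH2:2])[C:8]1=[CH2:7].Clc1ccccc1[CH:4]=[O:1]>>Clc1ccccc1[C@@H:4]1[CH2:7][C:8]2=[C:9](CC2)[CH2:2][O:1]1`. The step drawn here, read from left to right, is a hetero-Diels-Alder reaction of a diene with a heterodienophile. The new bonds are C7-C4 and C2-O1. C8-C9 rises to a double bond, C7-C8 and C9-C2 each drop to a single bond, and C4-O1 drops to a single bond. The reacting atoms form a ring of six atoms at the transition state, which is exo.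

What would one forecast from this? The forecaster reasoned that a carbonyl group would be a weaker partner for this hydrocarbon diene than an activated alkene. Its carbon-oxygen pi bond should be strong, and the aldehyde should lose its conjugation with the arene in the product. The forecaster argued that the four-membered ring would lock the diene in place, so that it should react relatively readily. The ortho chlorine should make C4 somewhat more electrophilic and slightly help the forming C7-C4 bond. The new double bond inside the four-membered ring should trim the energy released, but two sigma bonds gained for two pi bonds should still leave the step clearly downhill.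

How high is the climb? The setting, unless another is named: electronic energy, ωB97M-V/def2-TZVP//B3LYP-D3(BJ)/def2-SVP, the gas phase, with a barrier measured from the separated molecules. The calculation places the saddle point at a barrier of 24.9 kcal/mol above the separated molecules, in electronic energy at ωB97M-V/def2-TZVP//B3LYP-D3(BJ)/def2-SVP in the gas phase. As to this height, the blind forecast of 22.0 kcal/mol for the barrier in electronic energy above the separated molecules at ωB97M-V/def2-TZVP//B3LYP-D3(BJ)/def2-SVP in the gas phase came out 2.9 kcal/mol too low.

What happens when the kind of energy changes? Zero-point energy is the vibrational energy that a molecule keeps even in its lowest vibrational state. With that term the saddle point stands at a barrier of 26.9 kcal/mol above the separated molecules, in electronic energy with zero-point energy at ωB97M-V/def2-TZVP//B3LYP-D3(BJ)/def2-SVP in the gas phase. Next comes a barrier of 26.0 kcal/mol above the separated molecules, in enthalpy at ωB97M-V/def2-TZVP//B3LYP-D3(BJ)/def2-SVP in the gas phase. The free energy brings a barrier of 40.2 kcal/mol above the separated molecules, in free energy (harmonic, 1 atm) at ωB97M-V/def2-TZVP//B3LYP-D3(BJ)/def2-SVP in the gas phase. Another standard state yields a barrier of 38.3 kcal/mol above the separated molecules, in free energy (harmonic, 1 M) at ωB97M-V/def2-TZVP//B3LYP-D3(BJ)/def2-SVP in the gas phase. The treatment of the low modes gives a barrier of 40.9 kcal/mol above the separated molecules, in free energy (low modes after Grimme, 1 atm) at ωB97M-V/def2-TZVP//B3LYP-D3(BJ)/def2-SVP in the gas phase. Its counterpart in the other standard state is a barrier of 39.0 kcal/mol above the separated molecules, in free energy (low modes after Grimme, 1 M) at ωB97M-V/def2-TZVP//B3LYP-D3(BJ)/def2-SVP in the gas phase.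

From where is the climb counted? The complex offers a second zero, with a barrier of 31.6 kcal/mol above the complex of the two partners, in electronic energy at ωB97M-V/def2-TZVP//B3LYP-D3(BJ)/def2-SVP in the gas phase. From that same complex the free energy gives a barrier of 34.5 kcal/mol above the complex of the two partners, in free energy (low modes after Grimme, 1 atm) at ωB97M-V/def2-TZVP//B3LYP-D3(BJ)/def2-SVP in the gas phase.

Where does the step lead? The path has a reaction energy that comes to -16.0 kcal/mol between the minima at the two ends of the path, in electronic energy at ωB97M-V/def2-TZVP//B3LYP-D3(BJ)/def2-SVP in the gas phase. The geometry level gives a reaction energy that comes to -11.1 kcal/mol between the minima at the two ends of the path, in electronic energy at B3LYP-D3(BJ)/def2-SVP in the gas phase. The separate molecules show a reaction energy that comes to -22.7 kcal/mol between the separate, relaxed molecules of the two sides, in electronic energy at ωB97M-V/def2-TZVP//B3LYP-D3(BJ)/def2-SVP in the gas phase. The blind forecast of -20.0 kcal/mol for the reaction energy in electronic energy between the separate, relaxed molecules of the two sides at ωB97M-V/def2-TZVP//B3LYP-D3(BJ)/def2-SVP in the gas phase came out 2.7 kcal/mol too high.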